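One bond has to be made and one broken in `CC(=O)OC[C:6]1=[CH:9][CH:7]=[CH:5][C@:2]1(C)[CH:4]=O>>CC(=O)OC[C@@:6]1([CH:4]=O)[CH:9]=[CH:7][CH:5]=[C:2]1C`. C4-C6 forms. C4-C2 breaks. As drawn, from left to right, this step is a [1,5]-sigmatropic shift of an acyl group around a cyclopentadiene ring.

The reactant, `CC(=O)OC[C:6]1=[CH:9][CH:7]=[CH:5][C@:2]1(C)[CH:4]=O`, has a five-membered carbon ring, and going around it one meets C2, C5, C7, C9 and C6 in that order, with C6 joined back to C2. C2 is the one saturated ring atom. It is a stereocentre and carries a methyl group and a formyl group, whose carbon is C4. The ring double bonds of the reactant are C6-C9 and C7-C5. C6 carries an acetoxymethyl group, a methylene joined through oxygen to an acetyl group, while C9, C7 and C5 each carry one hydrogen. C2 and C6 are ring neighbours, which places the atom that gives up C4 directly beside the atom that receives it.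

Four ring bonds change along with the shift of C4. C2-C5 rises to a double bond, and C9-C7 rises to a double bond. C6-C9 drops to a single bond, and C7-C5 drops to a single bond. The formyl group keeps its hydrogen and its oxygen, and the acetoxymethyl group stays on C6.

In the product, `CC(=O)OC[C@@:6]1([CH:4]=O)[CH:9]=[CH:7][CH:5]=[C:2]1C`, the saturated ring atom is C6, now a stereocentre that bears the formyl group and the acetoxymethyl group. C2 is a ring alkene carbon that bears the methyl group.

Electronic energies in the gas phase, barriers from the reactant at its lowest located minimum; both levels on geometries from B3LYP-D3(BJ)/def2-SVP. At M06-2X/def2-TZVP this step's barrier is 27.3 kcal/mol, at ωB97M-V/def2-TZVP 28.7 kcal/mol: a move by +1.4 kcal/mol. Its class, 136 steps computed alike, has a median of +1.6 kcal/mol for that change, with eight of ten from +1.2 kcal/mol to +1.9 kcal/mol: this step lies inside that span. In eight of ten or more of these steps the class's median, added to the barrier at M06-2X/def2-TZVP, gave the barrier at ωB97M-V/def2-TZVP to within 0.4 kcal/mol: on a next step of the class computed alike allow for that much. For this step the sum is 28.9 kcal/mol and the barrier at ωB97M-V/def2-TZVP 28.7 kcal/mol: 0.2 kcal/mol apart, within the allowance; taken as it is, the barrier at M06-2X/def2-TZVP misses that at ωB97M-V/def2-TZVP by 1.4 kcal/mol; this step is itself among the 136 steps counted.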